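Which bonds have to change? In `C/[N:6]=[CH:8]/[CH:4]=[C:2](/c1ccc(Cl)cc1)[O:7][C:3](C)=O>>C[N:6](/[CH:8]=[CH:4]\[C:2](c1ccc(Cl)cc1)=[O:7])[C:3](C)=O`, N6-C3 has to form and O7-C3 has to break. The acyl carbon C3 carries a methyl group and a carbonyl oxygen, and it is bonded to O7 on the left of the arrow and to N6 on the right. From O7 the chain runs through C2, C4 and C8 to N6, with three carbons between the two atoms that exchange C3. What else must the drawing change? C2-O7 rises to a double bond, C4-C2 drops to a single bond, C8-C4 rises to a double bond, and N6-C8 drops to a single bond. As drawn, from left to right, this step is a 1,5-shift of an acyl group from oxygen to nitrogen.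

A sceptic asks what is held fixed when a barrier is quoted at several levels. The saddle point and the minima on both sides were optimised at B3LYP-D3(BJ)/def2-SVP, and every other level here is a single point on those geometries. What does a change of basis set alone do to the barrier? What does a change of both functional and basis set do to it? And counted from where, in what kind of energy? The level is B3LYP-D3(BJ)/def2-SVP in the gas phase and the energies are given in electronic energy, unless something else is named; a barrier is counted from the reactant at its lowest located minimum.

The basis set comes up on its own: going from B3LYP-D3(BJ)/def2-SVP to B3LYP-D3(BJ)/def2-TZVP//B3LYP-D3(BJ)/def2-SVP, in electronic energy in the gas phase, raises the barrier, counted from the reactant at its lowest located minimum, by 2.5 kcal/mol. Now functional and basis set both differ from the starting level: going from B3LYP-D3(BJ)/def2-SVP to ωB97X-D/def2-TZVP//B3LYP-D3(BJ)/def2-SVP, in electronic energy in the gas phase, raises the barrier, counted from the reactant at its lowest located minimum, by 3.5 kcal/mol.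

What are the barriers themselves, in the same order of levels? On the geometries optimised at B3LYP-D3(BJ)/def2-SVP, the saddle point's and those of the minima on both sides, the barrier in electronic energy above the reactant at its lowest located minimum in the gas phase comes to 7.2 kcal/mol at B3LYP-D3(BJ)/def2-SVP, 9.7 kcal/mol at B3LYP-D3(BJ)/def2-TZVP and 10.7 kcal/mol at ωB97X-D/def2-TZVP.

One question remains: how far apart do the two relaxed sides lie at each of these levels? The step starts with a -12.7 kcal/mol reaction energy in electronic energy between the separate, relaxed molecules of the two sides at B3LYP-D3(BJ)/def2-SVP in the gas phase. Next comes a -10.4 kcal/mol reaction energy in electronic energy between the separate, relaxed molecules of the two sides at B3LYP-D3(BJ)/def2-TZVP//B3LYP-D3(BJ)/def2-SVP in the gas phase. The third entry is a -11.3 kcal/mol reaction energy in electronic energy between the separate, relaxed molecules of the two sides at ωB97X-D/def2-TZVP//B3LYP-D3(BJ)/def2-SVP in the gas phase.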